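The ring of atoms in which the bonds change belongs to the reaction `c1coc(/[CH:2]=[CH:8]\[CH2:3][O:7][CH:4]=[CH2:6])c1>>c1coc([C@H:2]([CH2:6][CH:4]=[O:7])[CH:8]=[CH2:3])c1`. To find it, read along the chain of the reactant, beginning at the furan ring. The furan ring carries C2, C2 is double-bonded to C8, C8 is joined to the methylene carbon C3, and C3 is joined to the ether oxygen O7. O7 is joined to C4, and C4 is double-bonded to the terminal methylene carbon C6. The double bond C8-C2 is drawn cis, with C3 and the furan ring on one side of it. The chain therefore has six atoms, with a double bond at each end and the O7-C3 bond in the middle. Its two end atoms, C2 and C6, are not yet bonded to each other. At the saddle point these six atoms form a ring with the shape of a chair. Across that ring, C6-C2 is the new bond, and O7-C3 is lost in the same step. C4-O7 rises to a double bond, and C3-C8 rises to a double bond as well. C6-C4 drops to a single bond, and C8-C2 drops to a single bond. Read along the chain, each double bond shifts one place toward the middle, and one carbon-oxygen single bond gives way to one carbon-carbon single bond. The furan ring is the same on both sides of the arrow. In the product `[CH2:3]=[CH:8][C@@H:2]([CH2:6][CH:4]=[O:7])c1ccco1`, C2 is a stereocentre that bears a hydrogen, the furan ring, the vinyl group made of C8 and C3, and the methylene carbon C6. C6 leads on to C4, which is now an aldehyde carbon with O7 as its carbonyl oxygen. Energies are electronic, at B3LYP-D3(BJ)/def2-SVP; the barrier is counted from the minimum at the reactant end of the path; each number in a solvent rests on single points at the gas-phase geometries and is set against the gas phase; 0.5 kcal/mol or less counts as about the same. For this step the calculation finds a barrier of 27.0 kcal/mol in the gas phase. In acetonitrile the conductor-like model lowers the barrier by 1.2 kcal/mol and SMD lowers it by 0.8 kcal/mol. In toluene the conductor-like model lowers the barrier by 0.6 kcal/mol and SMD lowers it by 0.5 kcal/mol: the second counts as about the same as in the gas phase. Acetonitrile leaves the barrier 0.6 kcal/mol below where toluene leaves it, both in the conductor-like model. Charges are IAO charges. The labelled atoms are, as drawn, C2, C8, C3, O7, C4 and C6, and the bonds that change at them are C6-C2, O7-C3, C4-O7, C3-C8, C6-C4 and C8-C2. The labelled atoms bear 0.17 e more charge, whatever its sign, at the transition state than at the reactant end of the path. In every 100 steps computed alike whose labelled atoms bear over 0.10 e more charge, signs aside, at the transition state, acetonitrile in the conductor-like model lowers the barrier in 64, raises it in 15 and leaves it about the same in 21: this step belongs to the 64 with the lower barrier; in SMD acetonitrile lowers this step's barrier.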